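A: Start at the reactant end of the path, with the open chain as drawn: `C[C:7](=[CH2:5])[C-:8](c1ccccc1F)[N+:4](C)=[CH2:2]>>C[C:7]1=[C:8](c2ccccc2F)[N:4](C)[CH2:2][CH2:5]1`.

B: What is bonded to what on the left side?

A: C8 is bonded to the fluorinated phenyl ring, to N4 and to C7, and it bears the formal negative charge. N4 bears the formal positive charge, a methyl group and a double bond to the methylene carbon C2. C7 holds a methyl group and a double bond to the methylene carbon C5.

B: Then C2, N4, C8, C7 and C5 make an open chain, with C2 and C5 at its ends?

A: Yes, and on the right side those ends are joined, so a ring closes. C2-C5 is the new bond.

B: What else differs in the drawing?

A: N4-C2 drops to a single bond. C7-C5 drops to a single bond. C8-C7 rises to a double bond. The formal charges are gone. The product holds a five-membered ring.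

B: What do we call this step?

A: The step drawn here, read from left to right, is a 1,5-electrocyclisation of a C-vinyl azomethine ylide.

B: And what are the numbers counted against?

A: Unless something else is named, barriers are counted from the minimum at the reactant end of the path and given in electronic energy, in the gas phase, at B3LYP-D3(BJ)/def2-SVP. Bond orders are Wiberg bond orders in the IAO basis.

B: Take C2 and C5. What is their distance at the opening of the stretch?

A: In the calculation, at 1% of the stretch of the path in which the bonds change, the electronic energy at B3LYP-D3(BJ)/def2-SVP in the gas phase is 3.8 kcal/mol above the minimum at the reactant end of the path, with C2-C5 at 2.81 Å (bond order 0.19).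

B: How high is the barrier?

A: The computed climb comes out as an 8.2 kcal/mol barrier at B3LYP-D3(BJ)/def2-SVP in the gas phase, in electronic energy, above the minimum at the reactant end of the path. Beside it stands a 7.6 kcal/mol barrier at ωB97M-V/def2-TZVP//B3LYP-D3(BJ)/def2-SVP in the gas phase, in electronic energy, above the minimum at the reactant end of the path.

B: Where does the transition state lie?

A: The transition state comes at 34% of the stretch of the path in which the bonds change.

B: How far has the bond change come at that saddle point?

A: Judged by how far the bond change has come at the transition state, 31% (under 40% early, over 60% late), the transition state is early; the per cent of the stretch says where it lies on the way, which is another measure. The path has a single stage.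

B: Where does C2-C5 reach half of its change?

A: C2-C5 reaches half of its change at 48% of the stretch of the path in which the bonds change.

B: What does C2-C5 show at the last point we take?

A: Along the computed path, at 96% of the stretch of the path in which the bonds change, the electronic energy at B3LYP-D3(BJ)/def2-SVP in the gas phase is 27.1 kcal/mol below the minimum at the reactant end of the path, with C2-C5 at 1.73 Å (bond order 0.95). From the point at 96% of that stretch the energy has 18.1 kcal/mol yet to fall to the minimum at the product end of the path. The calculation gives a -45.2 kcal/mol reaction energy at B3LYP-D3(BJ)/def2-SVP in the gas phase, in electronic energy, between the minima at the two ends of the path.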